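In the reactant `C[S@:1](=[O:6])[S:9][CH2:2]C1CC1`, S1 is a stereocentre as drawn and carries a methyl group, the doubly bonded O6 and S9. S9 is bonded in turn to C2, a methylene carbon that bears a cyclopropyl group and two hydrogens, one of them named H2. The reaction as drawn is `C[S@:1](=[O:6])[S:9][CH2:2]C1CC1>>C[S:1][OH:6].C1CC1[CH:2]=[S:9]`. As drawn, from left to right, this step is a syn elimination of a thiosulfinate over five centres, giving a thiocarbonyl compound and a sulfenic acid. H2 passes from C2 to O6: H2-C2 breaks and H2-O6 forms. S9-S1 breaks, which parts the reactant into two molecules. S1-O6 drops to a single bond, and in `C[S:1][OH:6]` O6 is a hydroxyl oxygen on S1. C2-S9 rises to a double bond, and in `C1CC1[CH:2]=[S:9]` C2 bears one hydrogen and the cyclopropyl group. At the saddle point the reacting atoms S1, O6, H2, C2 and S9 form a ring of five atoms. One level serves throughout, B3LYP-D3(BJ)/def2-SVP, and the energies are electronic; a solvent model enters by single points alone, on the geometries optimised in the gas phase; every barrier is taken from the reactant at its lowest located minimum. From the gas phase to a conductor-like polarizable continuum model of acetonitrile this step's barrier goes from 18.2 kcal/mol to 18.6 kcal/mol; the shift with the change of medium is +0.4 kcal/mol. Among the steps counted for the class, 89 in all, the shift of the barrier has +0.9 kcal/mol as its median and +0.1 kcal/mol to +1.5 kcal/mol as the span of eight in ten; this step, itself counted, lies within that span. When a further step of the class is taken up, to get the barrier in the conductor-like model of acetonitrile, add 0.9 kcal/mol to the one in the gas phase, plus or minus 0.8 kcal/mol, the farthest that the span runs from its median; what the margin covers is the shift's spread among the counted steps, not a model's error; with 0.8 kcal/mol of margin on 0.9 kcal/mol, eight cases of ten share the sign of the shift, while its size runs from +0.1 kcal/mol to +1.5 kcal/mol. This step's barrier by the rule is 18.2 kcal/mol plus 0.9 kcal/mol, which is 19.1 kcal/mol; computed in the conductor-like model of acetonitrile, the barrier is 18.6 kcal/mol, and that leaves 0.5 kcal/mol, inside the margin; the barrier in the gas phase, left as it is, lies 0.4 kcal/mol from the value computed in the conductor-like model of acetonitrile: nearer than the rule's estimate. The def2-SVP basis is too small for the bonds of oxidised sulfur. On the same geometries the more reliable ωB97M-V/def2-TZVP gives this step a gas-phase barrier of 29.0 kcal/mol.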